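The question is which bonds change in `CC(=O)[C@H:7]([C:4](C)=[O:9])[SiH:3](C)C>>CC(=O)/[CH:7]=[C:4](/C)[O:9][SiH:3](C)C` and how this step stands in its class. Si3-O9 has to be made and Si3-C7 has to be broken. As drawn, from left to right, this step is a 1,3-shift of a silyl group from carbon to oxygen. The reactant is an open-chain diketone in which C7, the carbon between the two carbonyl groups, carries one hydrogen and a dimethylsilyl group. The two groups flanking C7 are both acetyl groups, and C4 and O9 are the carbonyl carbon and carbonyl oxygen of one of them, with a methyl group on C4. Si3 is bonded to C7, to two methyl groups and to one hydrogen. The product is a silyl enol ether, an isomer of the reactant. O9 bridges C4 and Si3 on this side, and Si3 is bonded to O9, to two methyl groups and to one hydrogen. C4-O9 drops to a single bond. C7-C4 rises to a double bond. That double bond has a methyl group and O9 on C4, and a hydrogen and the other acetyl group on C7, whose carbonyl group stands directly on the double bond. A reaction energy is the difference between the reactant and the product, each at its lowest located minimum; electronic energies in the gas phase are used throughout; the two levels differ in how the energy is computed, not in the structures: the geometries are those of B3LYP-D3(BJ)/def2-SVP. At B3LYP-D3(BJ)/def2-SVP this step's reaction energy is -13.6 kcal/mol; at ωB97M-V/def2-TZVP it is -12.6 kcal/mol; the shift is +1.0 kcal/mol. In this class, with 203 steps counted, the shift has a median of -1.8 kcal/mol, eight of ten from -2.6 kcal/mol to -0.4 kcal/mol; this step, one of those counted, lies over that span. As to a further step of the class, take 1.8 kcal/mol off the value at B3LYP-D3(BJ)/def2-SVP, and the result estimates that step's reaction energy at ωB97M-V/def2-TZVP, give or take 1.4 kcal/mol (how far that span reaches from its median); that margin is on the change of level alone. For this step the rule yields -13.6 kcal/mol less 1.8 kcal/mol, that is -15.4 kcal/mol, against -12.6 kcal/mol at ωB97M-V/def2-TZVP, 2.8 kcal/mol away, outside the margin.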